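Question: for the step `c1ccc([C:4]#[N+:3][N-:6][CH:9]=[O:2])cc1>>c1ccc(-[c:4]2[o:2][cH:9][n:6][n:3]2)cc1`, which bonds change between the labelled atoms, and what barrier does the calculation give for it? C4-O2 has to be made, and it is the one new bond of the step; C9-O2, N6-C9 and C4-N3 remain links between their atoms and change in order only. The step drawn here, read from left to right, is a ring closure of an N-acyl nitrile imine to a 1,3,4-oxadiazole.

The reactant, `[O:2]=[CH:9][N-:6][N+:3]#[C:4]c1ccccc1`, is an open chain of five atoms attached to a phenyl ring: C4, N3, N6, C9 and O2, in that order. C4 bears the phenyl ring and is joined to N3 by a triple bond. N3 carries the formal positive charge and has two neighbours, C4 and N6. N6 carries the formal negative charge and also has two neighbours, N3 and C9. C9 bears one hydrogen and is doubly bonded to O2, so the chain ends in a formyl group, with O2 as its terminal atom. The two ends that have to meet are thus C4 and O2. As drawn, the step moves no hydrogen and adds or removes no atom: reactant and product are isomers.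

With C4-O2 in place, the chain is closed. C9-O2 drops to a single bond, N6-C9 rises to a double bond, and C4-N3 passes from a triple to a double bond, the product being written with localised double bonds. The product, `c1ccc(-[c:4]2[n:3][n:6][cH:9][o:2]2)cc1`, holds a new five-membered ring of one oxygen, two nitrogens and two carbons. C4 now bears the phenyl ring, O2 and N3; C9 keeps its hydrogen and stands between O2 and N6; both formal charges are gone.

Barriers from the reactant at its lowest located minimum, in electronic energy, in the gas phase, on geometries optimised at B3LYP-D3(BJ)/def2-SVP. The barrier of this step: 6.6 kcal/mol at B3LYP-D3(BJ)/def2-SVP; 6.5 kcal/mol at B3LYP-D3(BJ)/def2-TZVP; the move, -0.1 kcal/mol. The class's own record, 97 steps computed alike: a median move of -0.2 kcal/mol, eight of ten from -0.9 kcal/mol to -0.1 kcal/mol: this step lies at the upper edge of that span. A small median move, -0.2 kcal/mol: what counts on a next step of this class computed alike is the allowance, 0.7 kcal/mol around the barrier at B3LYP-D3(BJ)/def2-SVP with the median added: it held in eight of ten or more of these steps. This step's own sum, 6.4 kcal/mol, misses its barrier at B3LYP-D3(BJ)/def2-TZVP by 0.1 kcal/mol: within the allowance; without the median added the miss is 0.1 kcal/mol; this step is one of the 97 steps counted.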